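At the saddle point of `C[C:5](C)=[N:8][CH:2](N)[CH:4](C)[CH3:6]>>C[CH:5](C)/[N:8]=[CH:2]\N.C[CH:4]=[CH2:6]`, the reacting atoms form a ring of six: H6, C5, N8, C2, C4 and C6. What do the structures alone settle? They settle the bookkeeping. C6-H6 breaks and C5-H6 forms, and H6 passes from C6 to C5. C2-C4 breaks, and `[CH2:6]=[CH:4]C` departs, leaving `C[CH:5](C)/[N:8]=[CH:2]\N`. C4-C6 rises to a double bond. C2-N8 rises to a double bond, and C5-N8 drops to a single bond.

None of this says how high the step is. That takes a calculation, and the next thing to ask is which one. The saddle point and the minima on both sides were optimised at B3LYP-D3(BJ)/def2-SVP, and the other two levels here are single points on those geometries. Three questions stay open. How high is the barrier at the geometry's own level? What is the reaction energy there? And how far do those numbers differ at another level?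

Before any number, the convention: barriers are counted from the minimum at the reactant end of the path; unless something else is named they are given in electronic energy, in the gas phase, at B3LYP-D3(BJ)/def2-SVP. The geometry's own level gives a 52.5 kcal/mol barrier in electronic energy above the minimum at the reactant end of the path at B3LYP-D3(BJ)/def2-SVP in the gas phase. For the step as a whole, the calculation finds a 12.4 kcal/mol reaction energy in electronic energy between the minima at the two ends of the path at B3LYP-D3(BJ)/def2-SVP in the gas phase.

Do these figures belong to that level alone? Another level has to be asked. Take the next one, with the structures left as they are and the energy taken anew. Here the saddle point comes out with a 60.2 kcal/mol barrier in electronic energy above the minimum at the reactant end of the path at M06-2X/def2-TZVP//B3LYP-D3(BJ)/def2-SVP in the gas phase. The step as a whole carries a 12.7 kcal/mol reaction energy in electronic energy between the minima at the two ends of the path at M06-2X/def2-TZVP//B3LYP-D3(BJ)/def2-SVP in the gas phase. How large is the shift? Going from B3LYP-D3(BJ)/def2-SVP to M06-2X/def2-TZVP//B3LYP-D3(BJ)/def2-SVP, in electronic energy in the gas phase, raises the barrier, counted from the minimum at the reactant end of the path, by 7.8 kcal/mol.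

One level remains, again a single point on those structures. Its energies yield a 62.5 kcal/mol barrier in electronic energy above the minimum at the reactant end of the path at ωB97M-V/def2-TZVP//B3LYP-D3(BJ)/def2-SVP in the gas phase. For the reaction as drawn, it assigns a 13.2 kcal/mol reaction energy in electronic energy between the minima at the two ends of the path at ωB97M-V/def2-TZVP//B3LYP-D3(BJ)/def2-SVP in the gas phase. And the shift against the geometry's own level? Going from B3LYP-D3(BJ)/def2-SVP to ωB97M-V/def2-TZVP//B3LYP-D3(BJ)/def2-SVP, in electronic energy in the gas phase, raises the barrier, counted from the minimum at the reactant end of the path, by 10.0 kcal/mol.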